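A: On seeing `N/[C:4](=[CH:6]/[CH3:1])[CH:7](O)[CH3:8]` beside `N/[C:4]([CH:6]=[CH2:1])=[CH:7]\O` and `[CH4:8]`, the forecaster thought of a loss of methane around a closed loop of reacting atoms. Read off the drawings, the changes are these. C8-H1 forms. C1-H1 breaks. C7-C8 breaks. Between the reactant and the product, C1-C6 rises to a double bond, C4-C6 drops to a single bond, and C7-C4 rises to a double bond.

B: And what did the forecaster make of the cost?

A: The forecaster mistook the allylic C7-C8 bond for an unactivated carbon-carbon single bond, and reasoned that cutting it while handing a hydrogen to the departing methyl group should be very demanding. It thought that the methyl carbon would have to take up the hydrogen in an awkward arrangement.

B: Did it see anything that might ease the climb?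

A: Three things. The forecaster argued that the hydroxyl group on C7 would stabilise whatever cationic or radical character develops there. It reasoned that the amino group on C4 would stabilise the delocalised system. It also judged that the allylic bond to hydrogen at C1 should be comparatively weak. The forecaster concluded that these would trim the barrier somewhat.

B: What about the geometry at the saddle point?

A: The forecaster pictured the carbon-carbon bond as strongly stretched, with the methyl group expected to be almost detached. It expected the hydrogen to sit roughly between its two carbons. The forecaster judged that heavy-atom cleavage beside a partly transferred hydrogen should give a central transition state.

B: Good. Before any number, say whose numbers they are.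

A: That comes next.

The saddle point and the energies are the RGD1 data set's: electronic energies at B3LYP-D3/TZVP in the gas phase, each side as the set optimised it, each molecule on its own. The set assigned the saddle point to this reaction with a trained classifier and reports no path followed from it at a DFT level. Bond orders (Wiberg, IAO basis) and IAO charges are ours, at B3LYP-D3(BJ)/def2-SVP on the set's geometries.

B: The reacting atoms form a ring of six atoms at the transition state. Which distance do you look at in that ring to begin with?

A: The bond to the methyl group, where the optimised structure has a C7-C8 distance of 2.44 Å at the transition state. On that distance, the forecast of 2.35 Å for C7-C8 came out 0.09 Å too short, which counts as a hit.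

B: And the hydrogen?

A: On the side it leaves, the saddle point shows a C1-H1 distance of 1.27 Å. The forecast of 1.35 Å for C1-H1 came out 0.08 Å too long, which counts as a hit. Setting the two bonds to H1 side by side, C8-H1 at the transition state, 1.56 Å, is longer than C1-H1, 1.27 Å.

B: Lengths are one measure. What do the bond orders say?

A: Of the two breaking bonds, the bond order of C7-C8 at the transition state, 0.35, is smaller than that of C1-H1, 0.59. The carbon skeleton carries a bond order of 1.27 for C1-C6 at the transition state, a bond order of 1.47 for C4-C6 and a bond order of 1.32 for C7-C4.

B: How far has each bond come, as a share of its whole change?

A: For the methyl departure, C7-C8 has made 66% of its change in bond order. For the hydrogen, C1-H1 has made 38% of its change in bond order, and C8-H1 has made 36% of its change in bond order. Over all of them, the three forming and breaking bonds have made 46% of their change in bond order on average.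

B: What does that make of the look of the transition state?

A: As to its position, the blind forecast that the transition state would be central holds: this is a central transition state.

B: Now the energies. What separates the two sides?

A: The calculation finds a reaction energy that comes to 14.4 kcal/mol. For the back reaction there is a 56.0 kcal/mol reverse barrier above the separate products.

B: And the forward climb?

A: The computed structures give a barrier above the reactant that comes to 70.4 kcal/mol. Against that figure, the blind forecast of 86.0 kcal/mol for the barrier came out 15.6 kcal/mol too high.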